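The bonds to make and break are the ones you read off `CC[C:8](CC#N)([CH2:5]C)[S@:1](C)=[O:3]>>CC/[C:8](CC#N)=[CH:5]/C.C[S:1][OH:3]`: H5-O3 forms, H5-C5 and C8-S1 break. As drawn, from left to right, this step is a sulfoxide syn elimination. What is the reactant? It is `CC[C:8]([CH2:5]C)(CC#N)[S@:1](C)=[O:3]`, a sulfoxide whose sulfur S1 carries a methyl group, the oxygen O3 and the carbon C8. And what sits at C8? That carbon is quaternary: it bears S1, C5, an ethyl group and a cyanomethyl group. C5 is the methylene carbon of a second ethyl group, and it carries a methyl group, H5 and one further hydrogen. Which atom takes H5? The answer is O3, the oxygen on S1. C5-C8 rises to a double bond, and S1-O3 drops to a single bond. What do you get? You get two molecules. The first is the alkene `C/[CH:5]=[C:8](/CC)CC#N`, in which C8 now bears the ethyl group and the cyanomethyl group, and C5 the methyl group and one hydrogen. The second is the sulfenic acid `C[S:1][OH:3]`, in which S1 bears its methyl group and O3, and O3 now bears the former H5. Barriers from the reactant at its lowest located minimum, in electronic energy, in the gas phase, on geometries optimised at B3LYP-D3(BJ)/def2-SVP. The barrier of this step: 21.9 kcal/mol at B3LYP-D3(BJ)/def2-SVP; 34.1 kcal/mol at ωB97M-V/def2-TZVP; the move, +12.2 kcal/mol. In its class 121 steps are computed alike, median move +12.1 kcal/mol; the middle eight tenths reach from +10.0 kcal/mol to +14.5 kcal/mol: this step lies inside that span. The ωB97M-V/def2-TZVP barrier of a next step computed alike is estimated from its B3LYP-D3(BJ)/def2-SVP barrier by adding the class's median, and 2.4 kcal/mol is the allowance: eight of ten or more of the counted steps lay inside. Left as they are, this step's two barriers are 12.2 kcal/mol apart; adding the median gives 34.0 kcal/mol and leaves 0.1 kcal/mol: within the allowance. The 121 steps counted include this step.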